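Two molecules stand on the left of the step as drawn, and the groups on and next to their reacting atoms can be read straight off the structures: `C=[CH:5]C.[H]/N=[C:3](/C)[N:7](C)N>>C=[C:5](C)[N:7](C)N.[H]/N=[CH:3]/C`. What changes in this step is this: a carbon-hydrogen bond forms, a carbon-nitrogen bond forms, a carbon-hydrogen bond breaks and a carbon-nitrogen bond breaks; the class of this step holds steps that start from two molecules, taken from a public data set and computed anew, that share one pattern of such changes with it. The class takes in which changing bonds share an atom and leaves out all else in a structure; in size the members go up to 9 non-hydrogen atoms. One molecule, `C=[CH:5]C`, is propene. Its reacting carbon, C5, is the central carbon of the chain: it bears the hydrogen H5 and a methyl group, and a double bond joins it to the methylene end. In the other molecule, `[H]/N=[C:3](/C)[N:7](C)N`, the reacting carbon C3 bears a methyl group, a double bond to a nitrogen that carries one hydrogen, and a single bond to N7. N7 in turn carries a methyl group and an amino group. C5-H5 breaks and N7-C3 breaks. At the saddle point the reacting atoms form a ring of four atoms, made up of C5, H5, C3 and N7. The new N7-C5 bond gives `C=[C:5](C)[N:7](C)N`, in which C5 now bears N7 and N7 now bears the carbon of an alkene. The new C3-H5 bond gives `[H]/N=[CH:3]/C`, in which C3 now bears the former H5. The two barriers are taken from the separated molecules; one level serves throughout, B3LYP-D3(BJ)/def2-SVP, for geometries and harmonic frequencies too; free energies are for ideal gases at 1 atm each, 298.15 K; in this class two molecules meet at the saddle point. The Gibbs free energy of activation is the electronic barrier plus the changes in zero-point energy and thermal enthalpy, plus the entropy term, which is minus the temperature times the change in entropy. This step's barrier is 84.3 kcal/mol in electronic energy and 95.7 kcal/mol in free energy: a correction of +11.4 kcal/mol. +13.9 kcal/mol is the entropy term by itself: where two molecules moved and turned freely, one unit does so at the saddle point, and the rest has become vibration. Among 60 steps of this class the correction runs from +8.1 kcal/mol to +12.3 kcal/mol in four cases of five, with +11.3 kcal/mol as its median; the step told here lies inside that range. With 11.3 kcal/mol added, the electronic barrier met the barrier in free energy within 3.2 kcal/mol in at least four of five counted steps; the same serves for a further step of the class. Checked on this step itself: 95.6 kcal/mol from the rule, 95.7 kcal/mol from the calculation, a distance of 0.1 kcal/mol, inside the margin.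

How often such an estimate holds was counted on some computed cases of the class; for further cases it may hold less often.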